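Which molecules stand on the two sides of the step `N#Cc1ccc([C:2]2=[CH:7][CH2:8][N:4]=[N:3][CH2:6]2)cc1>>N#Cc1ccc([C:2]([CH:7]=[CH2:8])=[CH2:6])cc1.[N:4]#[N:3]`, and which bonds are gone and which are new on the product side?

As drawn, from left to right, this step is a retro-Diels-Alder loss of dinitrogen from a 3,6-dihydropyridazine to a diene.

Each of the two ring nitrogen atoms carries a methylene group: C6 sits on N3 and C8 sits on N4. C6 is also attached to C2, the ring carbon that bears the para-cyanophenyl group and no hydrogen. C8 is also attached to C7, which bears one hydrogen, and C7 is joined to C2 by the carbon-carbon double bond of the ring. The reactant `N#Cc1ccc([C:2]2=[CH:7][CH2:8][N:4]=[N:3][CH2:6]2)cc1` is one six-membered ring of four carbon and two nitrogen atoms with one aryl substituent. The two bonds that break, C8-N4 and C6-N3, stand at unlike positions: C6 lies one bond from the aryl-bearing carbon C2, and C8 lies two bonds from it. The product side holds two molecules. One is the open-chain diene `[CH2:8]=[CH:7][C:2](=[CH2:6])c1ccc(C#N)cc1`, with C6 and C8 as its two methylene ends and the aryl group on C2. The other is dinitrogen `[N:4]#[N:3]`, made of N3 and N4. No atom gains a new neighbour. C8-C7 rises to a double bond, C2-C6 rises to a double bond, C7-C2 drops to a single bond, and N3-N4 rises to a triple bond.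

The geometries come from B3LYP-D3(BJ)/def2-SVP and stay the same at both levels; reaction energies are differences between the separate, relaxed molecules of the two sides; all energies are electronic energies in the gas phase. For this step the calculation gives a reaction energy of -29.8 kcal/mol at B3LYP-D3(BJ)/def2-SVP and of -35.6 kcal/mol at ωB97M-V/def2-TZVP: the reaction energy shifts by -5.8 kcal/mol. In this class, with 345 steps counted, the shift has a median of -5.0 kcal/mol, eight of ten from -6.5 kcal/mol to -3.4 kcal/mol; among those counted, this step lies inside that span. For a further step in this class, take 5.0 kcal/mol off the value at B3LYP-D3(BJ)/def2-SVP, and the result estimates that step's reaction energy at ωB97M-V/def2-TZVP; 1.6 kcal/mol is the margin (how far that span reaches from its median); the margin is on the shift between the two levels alone, not on how accurate either level is. On this step: -29.8 kcal/mol less 5.0 kcal/mol gives -34.8 kcal/mol; the calculation at ωB97M-V/def2-TZVP has -35.6 kcal/mol; the difference, 0.8 kcal/mol, is inside the margin.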